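`CC[C:1](C)=[C:2]=O.C[C:9]1=[CH:4]C1`

Which of the labelled atoms C1, C2, C4 and C9 have to be bonded anew, and which bonds between them have to give way? The drawing is `CC[C:1](C)=[C:2]=O.C[C:9]1=[CH:4]C1>>CC[C@:1]1(C)[C:2](=O)[C@H:4]2C[C@@:9]12C`.

The step drawn here, read from left to right, is a [2+2] cycloaddition of a ketene with an alkene to a cyclobutanone.

What are the two molecules on the left? The ketene has C1 doubly bonded to C2, and C2 doubly bonded to the oxygen atom. C1 carries an ethyl group and a methyl group. The alkene is a three-membered carbon ring: C4 and C9 share the double bond, and an unlabelled methylene carbon is the third ring member. C9 carries a methyl group, and C4 carries one hydrogen.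

Which bonds are new on the right? C1-C9 forms, and C2-C4 forms. Each links a ketene carbon to a ring carbon of the alkene. No pair of bonded atoms comes apart in the drawing. What gives way is a double bond: C1-C2 drops to a single bond, and C4-C9 drops to a single bond.

What does the product look like? It is one molecule, in which a four-membered ring shares the edge C4-C9 with a three-membered ring. C2 is the carbonyl carbon, set between C1 and C4. C1-C9 joins two carbons that each carry a methyl group. The drawing fixes the configuration at C1, C4 and C9.

The geometries come from B3LYP-D3(BJ)/def2-SVP and stay the same at both levels; a reaction energy is the difference between the separate, relaxed molecules of the two sides; all energies are electronic energies in the gas phase. The reaction energy of this step is -44.9 kcal/mol at B3LYP/def2-SVP, -53.4 kcal/mol at B3LYP-D3(BJ)/def2-SVP: the reaction energy shifts by -8.5 kcal/mol. Over 85 counted steps of this class, the same change of level shifts the reaction energy by -6.2 kcal/mol in the median, by -7.5 kcal/mol to -5.0 kcal/mol in eight of ten; among those counted, this step lies under that span. On a further step of the class, the estimate of the reaction energy at B3LYP-D3(BJ)/def2-SVP is the value at B3LYP/def2-SVP less 6.2 kcal/mol, with a margin of 1.3 kcal/mol, as far as that span reaches from the median; it is the shift's spread that the margin measures: how near either level comes to the true value is another matter. On this step: -44.9 kcal/mol less 6.2 kcal/mol gives -51.1 kcal/mol; the calculation at B3LYP-D3(BJ)/def2-SVP has -53.4 kcal/mol; 2.3 kcal/mol apart, outside the margin.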